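`COc1cc[c:8]([C:7]([NH:3][c:6]2c(C3CC3)c(-c3ccccn3)n[nH:1]2)=[O:5])[cH:2]c1`

We start at the board with the neighbours of the moving bond: C7 carries O5 and, through C8, the methoxyphenyl ring, while N3 carries H3 and, through C6, the pyrazole ring. That pyrazole also bears a cyclopropyl group and a pyridine ring, and H1 sits on its nitrogen next to C6. Here is the whole molecule, with C7-N3 as the bond we follow: `COc1cc[c:8]([C:7]([NH:3][c:6]2c(C3CC3)c(-c3ccccn3)n[nH:1]2)=[O:5])[cH:2]c1`. What happens here is a rotation about the carbon-nitrogen bond in an N-aryl amide. Before the turn C6 stands on the side of O5, and after the turn H3 does. OrbMol v2 (a neural network potential) supplied energies and structures.

The forecaster worked blind, with the structures, the kind of step and a remark on the starting form in hand, and no number. It read C7-N3 as a secondary amide link with partial double-bond character, and it reasoned that turning this link broke the overlap between the lone pair on N3 and the carbonyl. It took the start for the usual extended amide form with a bonus, since H1 reached O5 and closed a hydrogen-bonded ring that held the pyrazole in line with the amide, kept the cyclopropyl group on the far side and deepened the minimum. The end, it judged, put the pyrazole and the methoxyphenyl ring on the same side, crowded and twisted, with the hydrogen bond gone and the aryl contact only a little softened by face-to-face stacking. It added the price of this switch in an ordinary anilide to the cost of the lost hydrogen bond, and that sum set the end above the start. For the barrier it began from a moderate base for a secondary anilide, whose aryl group on N3 competed for the lone pair while, it mistakenly held, the donating methoxy group strengthened the amide resonance a little (that group in fact competes with N3 for the carbonyl and slightly weakens the resonance), and it then added most of the hydrogen-bond loss. At the saddle it pictured N3 as pyramidal with the resonance gone, and C7-N3 as stretched.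

Now we turn to the calculation, and we ask what the climb costs. Counting starts at the starting minimum, in gas-phase electronic energy, where nothing else is named. The climb gives us a saddle point 16.9 kcal/mol above the start in electronic energy and a free energy barrier of 16.9 kcal/mol at 298 K and one atmosphere (low modes after Grimme). The path was followed from one initial conformer. On the barrier in electronic energy the forecaster gave 19.5 kcal/mol, which is 2.6 kcal/mol too high. What does the far end of the path cost us? Counted from the start, the final form is 6.7 kcal/mol higher in electronic energy, and in free energy at 298 K the end lies at 6.1 kcal/mol against the start. The guess of 7.0 kcal/mol for the end minus the start in electronic energy was 0.3 kcal/mol too high. The end form then faces a barrier of 10.2 kcal/mol in electronic energy for the way back. OrbMol v2 approximates ωB97M-V in def2-TZVPD.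

What happens to the axis itself? C7-N3 moves from 1.37 Å before the turn to 1.46 Å at the transition state and to 1.38 Å after the turn, and the sum of the three bond angles at N3 goes from 360° before the turn to about 330° at the saddle point and to 360° after the turn. The guess of 1.44 Å for the axis at the saddle point lay 0.02 Å too short. We now draw the carbonyl in the plane of the board and follow C6 and H3 around it. The torsion angle O5-C7-N3-H3 reads 64° at the transition state, against about 175° before the turn and about 10° after the turn. Before the turn the torsion angle O5-C7-N3-C6 is about 0°, at the saddle point -57°, after the turn about -165°. At the transition state C6 and H3 straddle the carbonyl plane and lean toward O5. C7-O5 goes from 1.22 Å through 1.20 Å in the transition state to 1.22 Å, and at the transition state C7-C8 measures 1.48 Å; it is 1.49 Å before the turn and 1.49 Å after the turn. Where does H1 go as the amide turns? H1···O5 reads 3.7 Å at the saddle, against 2.1 Å before the turn and 4.0 Å after the turn. And what do the rings on either side do? C8-C7 turns as well on the way: the twist about C8-C7 (zero when flat) reads about 0° at the saddle, against about 20° before the turn and about 35° after the turn. A turn about N3-C6 comes with the motion. Only one of the two ways over the top was computed.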